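Study notes: four azides adding to methylenecyclopentane.

Groups on the reacting atoms, vinyl case to begin with. In the azide `C=C[N:3]=[N+:1]=[N-:8]`, N3 carries the vinyl group, N1 is the central nitrogen with the formal positive charge, and N8 is the bare terminal nitrogen with the formal negative charge. In the alkene `C1CC[C:7](=[CH2:4])C1`, C7 is a carbon of the five-membered ring and has no hydrogen, and C4 is the methylene end of the double bond. That alkene stays the same in all four members.

The step as drawn is `C=C[N:3]=[N+:1]=[N-:8].C1CC[C:7](=[CH2:4])C1>>C=C[N:3]1[N:1]=[N:8][CH2:4][C:7]12CCCC2`. Two bonds form, N3-C7 and N8-C4. C7-C4 drops to a single bond, and so does N3-N1. At the transition state the reacting atoms form a ring of five atoms: N3, N1, N8, C4 and C7. The product is a triazoline that shares C7 with the cyclopentane as a spiro centre. C4 ends up as a ring methylene between N8 and C7, and N1 and N8 are drawn doubly bonded to each other. Nothing on the alkene side varies.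

The only variable is the group on N3, which sits directly on a reacting atom. The other three azides are `C[N:3]=[N+:1]=[N-:8]` with methyl, `N#CC[N:3]=[N+:1]=[N-:8]` with cyanomethyl and `CS(=O)(=O)[N:3]=[N+:1]=[N-:8]` with methylsulfonyl. Sorting them as drawn: in three members N3 is bonded to carbon, and in the methylsulfonyl member it is bonded to sulfur. Among the three carbon cases, the vinyl carbon on N3 is part of a double bond. The methyl and cyanomethyl carbons on N3 are saturated, and the cyanomethyl one also bears the cyano group.

What one would guess from the drawings alone. The forecaster reasoned that the unchanging alkene would be the electron-rich partner and that the group on N3 would govern the barrier. It argued that a group lowering the empty orbital of the azide should speed the addition. The methylsulfonyl group should give the lowest barrier as the strongest acceptor. The forecaster expected that vinyl would come second because conjugation would pull the empty orbital down. Cyanomethyl should come third because it would withdraw only inductively through one saturated carbon. The forecaster thought that methyl would give the highest barrier because it would neither withdraw nor conjugate.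

Time for energies. What follows is electronic energy at ωB97M-V/def2-TZVP on geometries from B3LYP-D3(BJ)/def2-SVP in the gas phase, with each barrier counted from the separated molecules, wherever nothing else is named.

The blind forecast that the barriers would rise in the order the methylsulfonyl member, the vinyl member, the cyanomethyl member and the methyl member does not hold: in rising order of the barrier in electronic energy above the separated molecules at ωB97M-V/def2-TZVP//B3LYP-D3(BJ)/def2-SVP in the gas phase: the methylsulfonyl member, 17.1 kcal/mol; the cyanomethyl member, 18.5 kcal/mol; the vinyl member, 20.4 kcal/mol; the methyl member, 21.5 kcal/mol. The series spans a range of 4.4 kcal/mol between the lowest and the highest value of the barrier in electronic energy above the separated molecules at ωB97M-V/def2-TZVP//B3LYP-D3(BJ)/def2-SVP in the gas phase in the series.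

Now the geometry of the saddle points, starting with the two forming bonds. The optimised structures carry lengths of 2.26 Å for N3-C7 and 2.04 Å for N8-C4 at the transition state of the vinyl member, then lengths of 2.23 Å for N3-C7 and 2.06 Å for N8-C4 at the transition state of the methyl member. The remaining two carry lengths of 2.29 Å for N3-C7 and 2.03 Å for N8-C4 at the transition state of the cyanomethyl member, then lengths of 2.32 Å for N3-C7 and 2.02 Å for N8-C4 at the transition state of the methylsulfonyl member.

Does the N3-C7 distance go along with the barrier?

Among the four members, in every pair that differs in both, the lower barrier in electronic energy above the separated molecules at ωB97M-V/def2-TZVP//B3LYP-D3(BJ)/def2-SVP in the gas phase goes with the longer N3-C7 distance at the transition state; in three further pairs the barrier differs though that distance does not.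

Next, how far the forming bonds have come. By bond order is meant the Wiberg bond order in the IAO basis, at B3LYP-D3(BJ)/def2-SVP. In the calculation, the two forming bonds have made 36% of their change in bond order on average at the transition state of the vinyl member, and the two forming bonds have made 36% of their change in bond order on average at the transition state of the methyl member. Likewise, the two forming bonds have made 35% of their change in bond order on average at the transition state of the cyanomethyl member, and the two forming bonds have made 35% of their change in bond order on average at the transition state of the methylsulfonyl member. The transition state is early in all four members. Two facts belong to single members: N8-C4 is further along than N3-C7 at the transition state of the cyanomethyl member, and N8-C4 is further along than N3-C7 at the transition state of the methylsulfonyl member.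

How evenly do the two bonds change? The computed structures have a synchronicity of 0.82 at the transition state of the vinyl member and a synchronicity of 0.85 at the transition state of the methyl member. The other two have a synchronicity of 0.78 at the transition state of the cyanomethyl member and a synchronicity of 0.72 at the transition state of the methylsulfonyl member.

The last quantity concerns the product side of each step. In rising order of the reaction energy in electronic energy between the separate, relaxed molecules of the two sides at ωB97M-V/def2-TZVP//B3LYP-D3(BJ)/def2-SVP in the gas phase: the cyanomethyl member, -32.8 kcal/mol, and the vinyl member, -32.4 kcal/mol, about the same; the methyl member, -31.0 kcal/mol, and the methylsulfonyl member, -30.8 kcal/mol, about the same.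

Does the reaction energy go along with the barrier here?

Among the four members, in two of the four pairs that differ in both, the lower barrier in electronic energy above the separated molecules at ωB97M-V/def2-TZVP//B3LYP-D3(BJ)/def2-SVP in the gas phase goes with the lower reaction energy between the separate, relaxed molecules of the two sides, in the other two with the higher: the two do not go one way together; in two further pairs the barrier differs though the reaction energy does not.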